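Nothing here is taken on trust, so start with what is drawn. In the azide `Fc1cccc([N:7]=[N+:3]=[N-:5])c1`, N7 carries the benzene ring with its fluorine, N3 in the middle of the chain bears the formal positive charge, and N5 at the open end bears the formal negative charge. In the alkyne `c1cc([C:4]#[CH:2])co1`, C4 carries the furan ring, and C2 at the open end carries only a hydrogen. The step as drawn runs `Fc1cccc([N:7]=[N+:3]=[N-:5])c1.c1cc([C:4]#[CH:2])co1>>Fc1cccc(-[n:7]2[n:3][n:5][cH:2][c:4]2-c2ccoc2)c1`.

The step drawn here, read from left to right, is a 1,3-dipolar cycloaddition of an azide to an alkyne.

Two bonds form here, N7-C4 and N5-C2. The nitrogen on the benzene ring is joined to the carbon on the furan ring, and the end nitrogen to the carbon with the hydrogen. The drawn product holds a new ring of five atoms, with the benzene ring and the furan ring on adjacent ring atoms. C4-C2 is drawn triple in the alkyne, N7-N3 and N3-N5 double in the azide, and all three remain links of the new ring.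

Drawings carry no energies and no distances, and those are what a sceptic asks for. First the terms. Unless something else is named, barriers are counted from the complex of the two partners and given in electronic energy, in the gas phase, at B3LYP-D3(BJ)/def2-SVP. Alongside that, the charges are IAO charges and the bond orders are of Wiberg's kind, in the IAO basis.

Where on the stretch does the transition state lie? The transition state comes at 27% of the stretch of the path in which the bonds change. What separates N7 from C4, and N5 from C2, at that place? Once 27% of the stretch of the path in which the bonds change lies behind, the electronic energy at B3LYP-D3(BJ)/def2-SVP in the gas phase has come to 21.1 kcal/mol above the complex of the two partners; N7-C4 measures 2.33 Å (bond order 0.21), N5-C2 measures 2.06 Å (0.37).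

How high is the barrier there? The calculation finds a 21.1 kcal/mol barrier in electronic energy above the complex of the two partners at B3LYP-D3(BJ)/def2-SVP in the gas phase. And at a second level? There the climb comes out as a 25.9 kcal/mol barrier in electronic energy above the complex of the two partners at ωB97M-V/def2-TZVP//B3LYP-D3(BJ)/def2-SVP in the gas phase.

How far have the two forming bonds come at that saddle point, by bond order? The two forming bonds have made 22% of their change in bond order at the transition state, on average: by that measure (under 40% early, over 60% late) it is early; where it lies on the way, in per cent of the stretch, is another measure.

Now back to the atoms N7, C4, N5 and C2 themselves. How do N7-C4 and N5-C2 stand further along the stretch? Once 74% of the stretch of the path in which the bonds change lies behind, the electronic energy at B3LYP-D3(BJ)/def2-SVP in the gas phase has come to 17.1 kcal/mol below the complex of the two partners; N7-C4 measures 1.83 Å (bond order 0.78), N5-C2 measures 1.44 Å (1.14). Yet at 74% of that stretch the path is not yet at its end: the energy there lies 43.6 kcal/mol above the minimum at the product end of the path. The step as a whole carries a -60.7 kcal/mol reaction energy in electronic energy between the minima at the two ends of the path at B3LYP-D3(BJ)/def2-SVP in the gas phase.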